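`C[C:4](OO)([C:6](=O)O)[CH2:1][NH2:5]>>O=[C:6](O)[NH2:5].C[C:4](OO)=[CH2:1]` Of the atoms that take part here, is it the nitrogen of the aminomethyl group whose charge changes most on the way to the transition state?

As drawn, the starting acid `C[C:4](OO)([C:6](=O)O)[CH2:1][NH2:5]` has one central carbon that holds a methyl group, a hydroperoxy group, a carboxylic acid group and an aminomethyl group. It splits into the carbamic acid `O=[C:6](O)[NH2:5]` and the hydroperoxy alkene `C[C:4](OO)=[CH2:1]`. C6-N5 forms, while C4-C6 and C1-N5 break. In the calculation, at the product end of the path the product molecules lie side by side in one complex.

In e, and in the order reactant end of the path, transition state, product end, the labelled atoms bear these IAO charges, at B3LYP-D3(BJ)/def2-SVP: C6 0.53, 0.54, 0.59; C4 0.19, 0.11, 0.22; C1 -0.13, -0.12, -0.40; N5 -0.56, -0.45, -0.49. N5 is the amine nitrogen, attached at the start to the methylene carbon C1 and at the end to the carboxyl carbon C6, and on the way to the transition state N5 has become more positive by 0.11 e: the largest such shift among the labelled atoms. Taken together, the labelled atoms bear less charge, whatever its sign, at the transition state than at either end of the path.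

Again reactant end, transition state, product end of the path: the Wiberg orders (IAO basis, at B3LYP-D3(BJ)/def2-SVP) of the bonds that change: C6-N5 0.01, 0.86, 1.23; C4-C6 0.91, 0.45, 0.00; C1-N5 1.04, 0.42, 0.00; C4-C1 0.96, 1.25, 1.83. C6-N5 is the link between the amine nitrogen and the carboxyl carbon, C4-C6 the one that ties the acid group to the central carbon; of the bonds that form or break, C6-N5, which forms, has come furthest at the transition state, 70% of its change in bond order, and C4-C6, which breaks, least, 50%. Over the bonds that form or break (C6-N5, C4-C6 and C1-N5), and not over those that only change their order, the synchronicity at the transition state comes to 0.92; at 1 all of them would have gone through the same share of their change in bond order. Reactant end of the path, transition state, product end: in that order, the sum of the Wiberg orders of the changing bonds that end at one atom: N5 (C6-N5 and C1-N5): 1.05, 1.28, 1.23, the transition state's neither the lowest nor the highest of the three by as much as 0.10.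

The reacting atoms C1, C4, C6 and N5 form a ring of four atoms at the transition state. For this swap of the acid group from carbon to nitrogen the computed result is a barrier in electronic energy above the minimum at the reactant end of the path at ωB97M-V/def2-TZVP//B3LYP-D3(BJ)/def2-SVP in the gas phase that comes to 69.2 kcal/mol.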